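`c1cc([C:7]2=[CH:8][CH:6]=[CH:2][CH2:4][S:9]2)co1>>c1cc([C:7](=[S:9])/[CH:8]=[CH:6]\[CH:2]=[CH2:4])co1`

`COC(=O)[C:7]1=[CH:8][CH:6]=[CH:2][CH2:4][S:9]1>>COC(=O)[C:7](/[CH:8]=[CH:6]\[CH:2]=[CH2:4])=[S:9]`

Each of the two reactions drawn here, read from left to right, is a six-electron ring opening of a 2H-thiopyran, in which the bond from sulfur to the saturated ring carbon breaks, to an open-chain thiocarbonyl compound with a cis middle double bond.

The single change between the two structures is the group on C7: a furan ring in the 3-furyl member, and an ester group in the methoxycarbonyl member. Every other atom of the two drawings is the same. Each reactant holds a six-membered ring of one sulfur and five carbons. In both members the ring runs from S9 through C7, C8, C6, C2 and C4 back to S9, with double bonds at C8-C7 and C2-C6 and with C4 as the methylene carbon. S9-C4 breaks, and no new bond forms between separate atoms. S9-C7 rises to a double bond, C6-C8 rises to a double bond, and C4-C2 rises to a double bond. C8-C7 drops to a single bond, and C2-C6 drops to a single bond. The changed group stands on C7, an atom of two bonds that change order, and next to S9, one end of the bond that breaks. Each product is an open chain with a methylene end at C4 and a thiocarbonyl group at the other end, and the changed group sits on its carbon, C7.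

One set of geometries, from B3LYP-D3(BJ)/def2-SVP, serves both kinds of energy, and the harmonic frequencies come from there too; the numbers compared are barriers at B3LYP-D3(BJ)/def2-SVP in the gas phase; a barrier means, for both members, the height above the reactant at its lowest located minimum; no lower barrier is named where the two lie within 1.0 kcal/mol; a free energy here means 298.15 K and an ideal gas at 1 atm for every molecule.

In electronic energy the calculation gives 25.7 kcal/mol for the 3-furyl member and 28.5 kcal/mol for the methoxycarbonyl member; the 3-furyl member's is the lower by 2.8 kcal/mol.

For the 3-furyl member the barrier in free energy is 24.3 kcal/mol, for the methoxycarbonyl member it is 26.8 kcal/mol, a gap of 2.5 kcal/mol with the 3-furyl member as the lower.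

The change from electronic energy to free energy moves the 3-furyl member's barrier by -1.4 kcal/mol and the methoxycarbonyl member's by -1.7 kcal/mol; the gap between the two, counted as the methoxycarbonyl member's barrier less the 3-furyl member's, changes from +2.8 kcal/mol to +2.5 kcal/mol, by 0.3 kcal/mol.

With 263 pairs of 242 reactions of this class counted, the median size of a barrier's move is 1.6 kcal/mol, that of a gap's move 0.2 kcal/mol; 0.7 kcal/mol or less is the move of eight gaps in ten; where the gap is called in electronic energy, in 160 pairs, the order holds in free energy in 150, turns in none and is too close to call in 10; this pair is among those counted.

With a further pair of the class in view, the gap in free energy is usually found within 0.7 kcal/mol of the gap in electronic energy; against a gap's 0.2 kcal/mol, a barrier's own median move is 1.6 kcal/mol: twice as much or more; these numbers leave aside how near the harmonic treatment comes to the truth.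

Worked on this pair: a move of 0.3 kcal/mol, within the allowance of 0.7 kcal/mol; the pair's order holds: the 3-furyl member has the lower barrier in electronic energy and in free energy.

How often such an estimate holds was counted on some computed cases of the class; for further cases it may hold less often.

The electronic barriers are better taken from ωB97M-V/def2-TZVP, which on the same geometries gives 33.0 kcal/mol for the 3-furyl member and 35.8 kcal/mol for the methoxycarbonyl member.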